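The forecaster thought at first sight about which of the two molecules should do the attacking. The drawing behind that thought is `Cl[C:6](=[CH2:7])[CH:4]=[O:9].CO[C:3]1=[CH:8]CCCC1>>CO[C@:3]12CCCC[C@H:8]1[CH2:7][C:6](Cl)=[CH:4][O:9]2`. As drawn, from left to right, this step is a hetero-Diels-Alder reaction of a heterodiene with an alkene. The group on the reacting carbon of the ring sits under the diene's two inner atoms, and the ring that holds the reacting double bond points away from them. Partner A is `[CH2:7]=[C:6](Cl)[CH:4]=[O:9]`, which bears C4, C6, C7 and O9, and partner B is `CO[C:3]1=[CH:8]CCCC1`, which bears C3 and C8.

Partner A is an open chain of four heavy atoms: the methylene end C7, then C6 with its chlorine, then the aldehyde carbon C4 and its oxygen O9. Partner B is a six-membered ring with a methoxy group on C3 and a ring double bond from C3 to C8. The other four ring carbons of partner B are plain methylene groups, and they carry through to the product unchanged. Two bonds form, C7-C8 and O9-C3, and they close a new six-membered ring of C3, C8, C7, C6, C4 and O9. In that ring C6-C4 rises to a double bond. C7-C6, C4-O9 and C8-C3 each drop to a single bond. The chlorine stays on C6, and the methoxy group stays on C3, which now also bears O9.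

The forecaster reasoned that the carbonyl and the chlorine should make partner A electron-poor. It reasoned that the methoxy group should make C8 nucleophilic and leave C3 ready to carry positive charge. C8 was therefore expected to attack C7 first. The forecaster pictured a very lopsided transition state, with C7-C8 well on the way to forming and O9-C3 still long. It argued that a positively charged C3 should need little help from the oxygen. The forecaster judged that the trisubstituted ring double bond should cost something in the barrier above the complex of the two partners, and it named a figure for that climb. The forecaster concluded that this lopsided bonding and a stable bicyclic product should place the transition state early on the path.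

Three questions now stand open: how long are the two new contacts, how high is the climb, and where on the path does the transition state stand?

The carbon-carbon contact comes up for inspection now. The optimised structure has a C7-C8 distance of 1.84 Å at the transition state, and on that distance the forecast of 2.05 Å for C7-C8 turned out 0.21 Å too long. The path ends with a C7-C8 distance of 1.54 Å at the product end of the path.

The carbon-oxygen contact is the next one to read. Here the structure shows an O9-C3 distance of 2.91 Å at the transition state. The forecast of 2.65 Å for O9-C3 turned out 0.26 Å too short. The end of the path has an O9-C3 distance of 1.44 Å at the product end of the path.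

Next come the orbitals of the two separate partners. Partner B has the HOMO of partner B at -5.8 eV at B3LYP-D3(BJ)/def2-SVP and the LUMO of partner B at 0.8 eV at B3LYP-D3(BJ)/def2-SVP. Partner A has the HOMO of partner A at -7.6 eV at B3LYP-D3(BJ)/def2-SVP and the LUMO of partner A at -2.4 eV at B3LYP-D3(BJ)/def2-SVP. Setting filled against empty levels, the gap from the HOMO of partner B to the LUMO of partner A at B3LYP-D3(BJ)/def2-SVP, 3.5 eV, is smaller than the gap from the HOMO of partner A to the LUMO of partner B at B3LYP-D3(BJ)/def2-SVP, 8.4 eV.

Charges are the next thing to look at, and here by bond order is meant the Wiberg bond order in the IAO basis, by charge the IAO charge, at B3LYP-D3(BJ)/def2-SVP. Partner B has given up 0.41 e of charge at the transition state, and partner A has taken up 0.41 e of charge at the transition state. For O9 the path starts with a charge of -0.39 e on O9 at the reactant end of the path and reaches a charge of -0.53 e on O9 at the transition state.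

With the structures read, the question turns to cost. The level is PBE0-D3(BJ)/def2-TZVP//B3LYP-D3(BJ)/def2-SVP in the gas phase, the energies are given in enthalpy and a barrier is counted from the complex of the two partners, unless something else is named.

The height of the barrier itself comes next: keeping the structures of the saddle point and of the minima on both sides as B3LYP-D3(BJ)/def2-SVP gave them, the barrier in enthalpy above the complex of the two partners in the gas phase is 14.5 kcal/mol at B3LYP-D3(BJ)/def2-SVP, 18.0 kcal/mol at M06-2X/def2-TZVP, 16.2 kcal/mol at ωB97X-D/6-311+G(d,p), 17.0 kcal/mol at ωB97X-D/def2-TZVP and 11.6 kcal/mol at PBE0-D3(BJ)/def2-TZVP. The blind forecast of 18.0 kcal/mol for the barrier in enthalpy above the complex of the two partners at PBE0-D3(BJ)/def2-TZVP//B3LYP-D3(BJ)/def2-SVP in the gas phase turned out 6.4 kcal/mol too high. Beyond the transition state the path runs on to the product, with a -34.5 kcal/mol reaction energy at PBE0-D3(BJ)/def2-TZVP//B3LYP-D3(BJ)/def2-SVP in the gas phase, in enthalpy, between the minima at the two ends of the path.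

That leaves the place of the transition state on the path. How far have the bonds come? Along the chain of partner A the structure shows C6-C4 with a bond order of 1.31 at the transition state, C7-C6 with a bond order of 1.29 and C4-O9 with a bond order of 1.57. The ring double bond of partner B stands at C8-C3 with a bond order of 1.29. For the two new bonds the calculation has C7-C8 with a bond order of 0.60 and O9-C3 with a bond order of 0.08. C7-C8 has covered 61% of the way to its product bond order, and O9-C3 has covered 9% of the way to its product bond order. On average the two forming bonds stand at 35% of their change in bond order. The blind forecast that the transition state would be early holds: the transition state is early.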